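`COC(=O)c1ccc2c(c1)NC(=O)/C2=C(\Nc1ccc2c(c1)c[c:3]([C:2](=[O:1])[N:6]([CH3:4])[CH3:7])[nH:5]2)c1ccccc1`

The part that moves is the link C2-N6, the bond between the carbonyl carbon and the nitrogen of a dimethyl amide that hangs on an indole ring in this molecule: `COC(=O)c1ccc2c(c1)NC(=O)/C2=C(\Nc1ccc2c(c1)c[c:3]([C:2](=[O:1])[N:6]([CH3:4])[CH3:7])[nH:5]2)c1ccccc1`

No bond forms or breaks: this is a rotation around the carbon-nitrogen bond of a tertiary amide.

Reading outward from that bond, C2 carries the carbonyl oxygen O1 and is bonded to C3, a carbon of the indole that is also bonded to the ring nitrogen N5. N5 carries a hydrogen. N6 carries the two methyl groups, C4 and C7, and those are the groups that swing. Everything else lies out beyond the indole: from its benzene half an amine nitrogen leads to an alkene carbon that also holds a phenyl ring, and the other alkene carbon belongs to an oxindole whose benzene ring carries a methyl ester.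

The source of both energies and geometries is OrbMol v2, a neural network potential.

The drawing leaves several things open. Where do the methyl groups go during the turn? Does the bond C2-N6 stretch on the way up? Does N6 keep its shape or fold? Does the amide stay still against the indole, or does C3-C2 join in? What does the climb cost, and do the two ends differ in energy?

First the methyl groups, tracked by label. Before the turn C4 stands on the side of O1, and after the turn C7 does. The dihedral angle O1-C2-N6-C7 runs from about 150° through 61° in the transition state to about 0°. The torsion O1-C2-N6-C4 is about 0° before the turn, -61° in the transition state and about -150° after the turn. At the transition state both groups on N6 lean toward O1, one on each face of the carbonyl plane.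

Next the bond itself and the atom at its far end. At the saddle point C2-N6 comes to 1.45 Å; it is 1.37 Å before the turn and 1.37 Å after the turn. The total of the bond angles around N6 reads about 330° at the saddle point, against 354° before the turn and 354° after the turn.

Then the neighbour on the carbon side. A turn about C3-C2 comes with the motion. The departure from flat about C3-C2 passes from about 45° before the turn to about 0° at the saddle point and to about 40° after the turn. Before the turn C2-C3 is 1.49 Å, at the saddle point 1.46 Å, after the turn 1.49 Å.

A note on the numbers before going on. The potential imitates ωB97M-V with def2-TZVPD.

Now the energies, all on one footing. Barriers count from the first minimum, in gas-phase electronic energy.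

The turn takes a climb of 8.9 kcal/mol to the saddle point. The path was followed from one starting conformer.

There is one further limit on this walk. Only one of the two paths over the top was calculated.

Finally, the two ends. End minus start is 0.3 kcal/mol, too little to call one the lower. C4 and C7 are alike in the drawing, so any gap between the ends comes from the shape of the rest.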